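`Clc1ccccc1C[C:8]#[CH:3].Cl[B:2](Cl)[Cl:9]`

Student: How high is the barrier for this step, and how far does the number differ from one level of theory to the next?

Tutor: Start with the groups on the reacting atoms. C3 is the end of the triple bond and carries one hydrogen. Its partner C8 carries a methylene link to a benzene ring, and that ring has a chlorine on the carbon next to the link. In the other molecule, B2 carries three chlorines, one of them labelled Cl9. The whole step is drawn as `Clc1ccccc1C[C:8]#[CH:3].Cl[B:2](Cl)[Cl:9]>>Clc1ccccc1C/[C:8](=[CH:3]/[Cl:9])[B:2](Cl)Cl`.

Now read across the arrow. Two bonds form, C8-B2 and C3-Cl9, and one breaks, B2-Cl9. C8-C3 is drawn triple on the left and double on the right. On the right, C8 carries boron with its two remaining chlorines, and C3 carries Cl9 and its hydrogen.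

The step drawn here, read from left to right, is a haloboration of an alkyne, boron and the halogen adding to one side over four centres.

The saddle point and the minima on both sides were optimised at B3LYP-D3(BJ)/def2-SVP, and every other level here is a single point on those structures. Two questions are open. How high is the barrier at the level of the geometry, and what does each other level give?

The setting, unless another is named: electronic energy, B3LYP-D3(BJ)/def2-SVP, the gas phase, with a barrier measured from the separated molecules.

For the geometry's own level, the calculation places the step at a barrier of 11.1 kcal/mol at B3LYP-D3(BJ)/def2-SVP in the gas phase, in electronic energy, above the separated molecules. The two sides of the arrow are separated by a -20.9 kcal/mol reaction energy at B3LYP-D3(BJ)/def2-SVP in the gas phase, in electronic energy, between the separate, relaxed molecules of the two sides.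

What does the dispersion term contribute here? To see that, take away the term, which leaves B3LYP/def2-SVP. The step then has a barrier of 20.9 kcal/mol at B3LYP/def2-SVP//B3LYP-D3(BJ)/def2-SVP in the gas phase, in electronic energy, above the separated molecules. Its two sides come with a -11.9 kcal/mol reaction energy at B3LYP/def2-SVP//B3LYP-D3(BJ)/def2-SVP in the gas phase, in electronic energy, between the separate, relaxed molecules of the two sides. At B3LYP-D3(BJ)/def2-SVP, in electronic energy, the D3(BJ) dispersion term lowers the barrier, counted from the separated molecules, by 9.8 kcal/mol.

Next comes PBE0-D3(BJ)/def2-TZVP, which brings another functional and another basis set. Here the calculation has a barrier of 12.9 kcal/mol at PBE0-D3(BJ)/def2-TZVP//B3LYP-D3(BJ)/def2-SVP in the gas phase, in electronic energy, above the separated molecules. For the two sides, it has a -21.1 kcal/mol reaction energy at PBE0-D3(BJ)/def2-TZVP//B3LYP-D3(BJ)/def2-SVP in the gas phase, in electronic energy, between the separate, relaxed molecules of the two sides. Set against the geometry's own level, from B3LYP-D3(BJ)/def2-SVP to PBE0-D3(BJ)/def2-TZVP//B3LYP-D3(BJ)/def2-SVP the barrier, counted from the separated molecules, rises by 1.8 kcal/mol; both barriers are in electronic energy in the gas phase.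

The last single point yields a barrier of 14.3 kcal/mol at ωB97X-D/def2-SVP//B3LYP-D3(BJ)/def2-SVP in the gas phase, in electronic energy, above the separated molecules. Across the arrow it yields a -20.2 kcal/mol reaction energy at ωB97X-D/def2-SVP//B3LYP-D3(BJ)/def2-SVP in the gas phase, in electronic energy, between the separate, relaxed molecules of the two sides. Set against the geometry's own level once again, from B3LYP-D3(BJ)/def2-SVP to ωB97X-D/def2-SVP//B3LYP-D3(BJ)/def2-SVP the barrier, counted from the separated molecules, rises by 3.2 kcal/mol; both barriers are in electronic energy in the gas phase.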